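The problem as it is set: take the step `CC(=O)C1C[C:1]1(C)[N+:2]#[C-:9]>>CC(=O)C1C[C:1]1(C)[C:9]#[N:2]`, in which an isocyanide group on a cyclopropane carbon is exchanged for a cyano group on the same carbon. How high is the barrier, and how long are the two changing bonds at the transition state? The convention for the answer is this: barriers are counted from the reactant as the data set optimised it on its own; unless something else is named they are given in electronic energy, in the gas phase, at B3LYP-D3/TZVP. The RGD1 data set reports no path followed from this saddle point at a DFT level; it assigned the saddle point to this reaction with a trained classifier; the energies, at B3LYP-D3/TZVP, are the set's own, and the bond orders and charges are ours, at B3LYP-D3(BJ)/def2-SVP on the set's geometries. The data set lists this step in the opposite direction: the side told here as the reactant is the one that it lists as the product, and the barrier told here is counted from the data set's own energies of the saddle point and of that side.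

What has to be known before any number is asked for? The bonds. In the reactant `[C-:9]#[N+:2][C:1]1(C)CC1C(C)=O` the ring carbon C1 carries a methyl group and is bonded to N2, and N2 is bonded to the terminal carbon C9, which bears the formal negative charge while N2 bears the positive one. In the product `CC(=O)C1C[C:1]1(C)[C:9]#[N:2]` the same C1 is bonded to C9, and N2 is the terminal atom. So C1-N2 breaks and C1-C9 forms, while the link between N2 and C9 is drawn triple on both sides. The acetyl group sits on the neighbouring ring carbon and is drawn the same on both sides.

What kind of transition state does that call for? C1, N2 and C9 are the only reacting atoms, and N2 and C9 stay bonded, so the three of them form a ring of three atoms at the saddle point. One molecue stands on each side, and nothing is gained or released.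

How long should the two bonds be there? The forecaster pictured C1 bridging N2 and C9 roughly evenly, with the triple bond kept. It reasoned that the release of energy would place the saddle point somewhat early for the breaking bond, and it expected the forming bond to be the longer of the two. The calculation gives C1-N2 at 1.87 Å and C1-C9 at 1.76 Å at the transition state. The guess that the forming bond would be the longer of the two did not hold. On the breaking bond: the forecast of 1.85 Å for C1-N2 was 0.02 Å too short, which counts as a hit. On the forming bond: the forecast of 1.90 Å for C1-C9 was 0.14 Å too long, which counts as a hit.

A length alone does not say how much bonding is left, and so a second measure is needed: bond orders are Wiberg bond orders in the IAO basis and charges are IAO charges, at B3LYP-D3(BJ)/def2-SVP on the data set's geometries. At the saddle point the calculation finds a C1-N2 bond order of 0.41 at the transition state and a C1-C9 bond order of 0.57. On each bond's share of its change: C1-N2 has made 61% of its change in bond order, and C1-C9 has made 53% of its change in bond order. On the position of the saddle point as a whole: this is a central transition state.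

Is charge separated in the three-membered ring? The forecaster expected some positive character on the migrating carbon. The calculation puts a charge of 0.16 e on C1 at the transition state, with a charge of -0.20 e on N2 and a charge of -0.10 e on C9.

Now the height. The forecaster reasoned that a tertiary carbon should carry the developing positive charge with ease (probably a mistake here, since a cyclopropane carbon such as C1 carries it poorly), and that this would ease the shift. It thought that the cyclopropane ring would help to spread that charge (a mistake, since the ring stabilises a positive charge on a carbon attached to it, not on one of its own carbons), and that the acetyl group would push the barrier up only marginally. The calculation gives a barrier of 41.7 kcal/mol in electronic energy at B3LYP-D3/TZVP in the gas phase (above the reactant as the data set optimised it on its own). On the barrier: the blind forecast of 35.0 kcal/mol for the barrier in electronic energy at B3LYP-D3/TZVP in the gas phase (above the reactant as the data set optimised it on its own) was 6.7 kcal/mol too low.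

What stands on the other side of the saddle point? The calculation gives a reaction energy in electronic energy at B3LYP-D3/TZVP in the gas phase (between the molecules of the two sides, each as the data set optimised it on its own) that comes to -21.3 kcal/mol. For the way back, from the nitrile to the isocyanide, it gives a reverse barrier of 63.0 kcal/mol in electronic energy at B3LYP-D3/TZVP in the gas phase (above the product as the data set optimised it on its own).

In short: a barrier of 41.7 kcal/mol in electronic energy at B3LYP-D3/TZVP in the gas phase (above the reactant as the data set optimised it on its own); C1-N2 at 1.87 Å and C1-C9 at 1.76 Å at the transition state.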